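Look with me at what sits on the reacting atoms in `O=[C:1]=[CH:7]/[CH:8]=[C:4](/c1ccncc1)[CH:2]=[CH2:9]>>O=[C:1]1[CH2:9][CH:2]=[C:4](c2ccncc2)[CH:8]=[CH:7]1`. As drawn, from left to right, this step is a six-electron ring closure of a dienylketene to a cyclohexa-2,4-dienone. What do you find at the two atoms that meet? At one end of the chain stands C1, the ketene carbon, which carries the oxygen and is doubly bonded to C7. At the other end stands C9, a methylene end, doubly bonded to C2. And the substituent? On C4, between C8 and C2, you see a pyridine ring, bonded through the carbon opposite its nitrogen; C7, C8 and C2 each carry one hydrogen. Which bond is new? C1-C9 forms, and it closes a six-membered ring of C1, C9, C2, C4, C8 and C7. What happens to the bonds along the chain? C1-C7, C8-C4 and C2-C9 each drop to a single bond, while C7-C8 and C4-C2 each rise to a double bond. In the product you have a ring ketone, with C1 as its carbonyl carbon and C9 as a methylene group next to it. The geometries are those optimised in the gas phase, and a solvent model enters by single-point energies on them; the zero of every barrier is the minimum at the reactant end of the path; the barriers told here are electronic energies, all at B3LYP-D3(BJ)/def2-SVP. This step's barrier stands at 6.8 kcal/mol in the gas phase and at 6.3 kcal/mol in a conductor-like polarizable continuum model of acetonitrile, a shift of -0.5 kcal/mol with the change of medium. Among the steps counted for the class, 67 in all, eight of ten shifts lie from -0.5 kcal/mol to -0.1 kcal/mol, around a median of -0.4 kcal/mol; this step is one of the counted; it lies at the lower edge of that span. If a further step of this class is in question, the estimate of the barrier in the conductor-like model of acetonitrile is the value in the gas phase less 0.4 kcal/mol, the margin being 0.3 kcal/mol, the farthest that the span runs from its median; the margin takes up the spread of the shift: how near a continuum model comes to a real solvent is another matter; at 0.3 kcal/mol the margin is over half of the median's 0.4 kcal/mol: the rule says which way the barrier shifts rather than how far. Taking this step as the case, 6.8 kcal/mol less 0.4 kcal/mol is 6.4 kcal/mol, beside 6.3 kcal/mol computed in the conductor-like model of acetonitrile, and that leaves 0.1 kcal/mol, inside the margin; without the 0.4 kcal/mol of the rule the gap is 0.5 kcal/mol.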